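How far does the barrier of a step like this one move between two kinds of calculation, and what should I allow for on the next step of its kind?

Let us begin with the groups at the reacting atoms as drawn in `[H]/N=[C:2](\[O:1]C)[C:7](N(C)C)=[CH2:3]>>[H]/N=[C:2]1\[CH2:3][C:7]1(N(C)C)[O:1]C`. Sorted by what happens to the bonds, this step stands with steps that start from one molecule, from a public data set, recomputed alike, in which likewise a carbon-carbon bond forms, a carbon-oxygen bond forms, a carbon-oxygen bond breaks and a carbon-carbon double bond becomes a single bond. In the steps of one class the same bonds change and the same ones share an atom; the members have at most 10 non-hydrogen atoms.

The reactant is one open-chain molecule, neutral as drawn, with no formal charge on any atom. C2 bears the methoxy oxygen O1 and a double bond to an imine nitrogen, and that nitrogen carries one hydrogen. Its neighbour C7 bears a dimethylamino group and a double bond to the methylene end C3. The carbon that receives O1 therefore already bears a nitrogen group. C2-O1 breaks and C7-O1 forms, which carries the methoxy group from C2 over to C7. C2-C3 forms, joining the methylene end to C2, and C7-C3 drops to a single bond. At the saddle point the reacting atoms form a ring of four atoms. New in the product is a ring of three carbons, C2, C3 and C7. There C7 bears the methoxy and dimethylamino groups on one carbon, C3 is a ring methylene, and C2 has the imine nitrogen as its one partner outside the ring.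

Counted from the minimum at the reactant end of the path: electronic energies, gas phase, geometries from B3LYP-D3(BJ)/def2-SVP throughout. From B3LYP/def2-SVP to B3LYP-D3(BJ)/def2-SVP this step's barrier goes from 78.8 kcal/mol to 79.4 kcal/mol: by +0.6 kcal/mol. In its class, 125 steps computed alike, the same change comes to -0.6 kcal/mol in the median and to between -1.5 kcal/mol and +0.1 kcal/mol in eight of ten: this step lies over the upper end of that span. The class's median move, -0.6 kcal/mol, is smaller than the allowance, so it is the allowance that counts; take the barrier at B3LYP/def2-SVP of a next step computed alike and add the median of its class; the barrier at B3LYP-D3(BJ)/def2-SVP should lie within 0.9 kcal/mol of that: the sum lay that near in eight of ten or more of the steps counted. Taken as it is, this step's barrier at B3LYP/def2-SVP misses the one at B3LYP-D3(BJ)/def2-SVP by 0.6 kcal/mol; the class's median added gives a sum of 78.2 kcal/mol, 1.2 kcal/mol away: outside the allowance; for this one step adding the median widens the miss. This step is itself among the 125 steps counted.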